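Given `CC[C:9](C)=[N+:4]=[N-:1].C/[CH:8]=[CH:2]\CC#N>>CC[C@@:9]1(C)[N:4]=[N:1][C@H:8](C)[C@@H:2]1CC#N`, the forecaster judged that the two molecules were poorly matched. The step drawn here, read from left to right, is a 1,3-dipolar cycloaddition of a diazo compound to an alkene. Partner A is `CC[C:9](C)=[N+:4]=[N-:1]`, which bears N1, N4 and C9, and partner B is `C/[CH:8]=[CH:2]\CC#N`, which bears C2 and C8. Read from the drawing, C9 carries a methyl and an ethyl group beside the diazo unit, C8 carries a methyl group, and C2 carries a methylene group that ends in the cyano group. C9-C2 and N1-C8 form, C9-N4 drops to a single bond, C2-C8 drops to a single bond, and the product holds a five-membered ring with N1 and N4 side by side.

What could somebody conclude from that drawing alone? The forecaster expected the two alkyl groups on C9 to strengthen its donor character but also to stand in the way of a new bond. It reasoned that the cyano group would offer no real activation from one methylene away. The forecaster argued that the cis alkene would be hard to approach, on the mistaken premise that both of its substituents should point toward the incoming diazo compound; in fact they lie in the plane of the alkene, while the diazo compound approaches a face. It assumed that the loss of translational and rotational freedom would add to the barrier in free energy. The forecaster concluded that the barrier should stand above that of the unsubstituted parent case. The forecaster reasoned that the substituted carbon C9 would keep the C9-C2 distance from becoming short; it expected the nitrogen end to be looser still. The transition state should lie midway between the loose encounter and the closed ring, neither early nor late; the forecaster judged it central.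

What has to be known before any length can mean anything? Whether the calculation holds a true saddle point between the two sides. The optimised structure has a single imaginary frequency of 428i cm-1.

The next question is how close the reacting ends come, and a length needs a yardstick. The closed ring has C9-C2 at 1.56 Å at the product end of the path. The saddle point has C9-C2 at 2.30 Å at the transition state. The forecast of 2.25 Å for C9-C2 is 0.05 Å shorter than the calculated value and counts as a hit.

The same question applies at the nitrogen end. The closed ring has N1-C8 at 1.49 Å at the product end of the path, and the saddle point has N1-C8 at 2.22 Å at the transition state. The forecast of 2.45 Å for N1-C8 is 0.23 Å longer than the calculated value.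

With the geometry in hand, what does the climb cost? A number for that needs a stated convention. The setting, unless another is named: free energy (harmonic, 1 atm), B3LYP-D3(BJ)/def2-TZVP//B3LYP-D3(BJ)/def2-SVP, the gas phase, with a barrier measured from the separated molecules. The price of reaching the saddle point has two parts: the bending of each molecule, and what the two then offer each other. Partner A pays 18.5 kcal/mol of electronic energy to distort partner A into its transition-state shape at B3LYP-D3(BJ)/def2-SVP in the gas phase. Partner B pays 9.3 kcal/mol of electronic energy to distort partner B into its transition-state shape at B3LYP-D3(BJ)/def2-SVP in the gas phase. Against those two costs stands an electronic interaction energy of -20.0 kcal/mol between the two distorted partners at the transition state at B3LYP-D3(BJ)/def2-SVP in the gas phase. Do these three numbers close the account? The 18.5 kcal/mol of electronic energy to distort partner A, the 9.3 kcal/mol of electronic energy to distort partner B and the electronic interaction energy of -20.0 kcal/mol between them add up to the barrier of 7.8 kcal/mol in electronic energy above the separated molecules at B3LYP-D3(BJ)/def2-SVP in the gas phase. The calculation arrives at a barrier that comes to 26.6 kcal/mol above the separated molecules, in free energy (harmonic, 1 atm) at B3LYP-D3(BJ)/def2-TZVP//B3LYP-D3(BJ)/def2-SVP in the gas phase. The blind forecast of 32.0 kcal/mol for the barrier in free energy (harmonic, 1 atm) above the separated molecules at B3LYP-D3(BJ)/def2-TZVP//B3LYP-D3(BJ)/def2-SVP in the gas phase lies 5.4 kcal/mol over the calculated value.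

And the far side of the barrier: where does the closed ring lie? The step ends with a reaction energy of -10.2 kcal/mol between the separate, relaxed molecules of the two sides, in free energy (harmonic, 1 atm) at B3LYP-D3(BJ)/def2-TZVP//B3LYP-D3(BJ)/def2-SVP in the gas phase.

Which pair of frontier orbitals stands closer in the separate molecules? The gap from the HOMO of partner B to the LUMO of partner A at B3LYP-D3(BJ)/def2-SVP, 6.4 eV, is larger than the gap from the HOMO of partner A to the LUMO of partner B at B3LYP-D3(BJ)/def2-SVP, 5.2 eV.

Charge and bond order need a definition before they can be read. By bond order is meant the Wiberg bond order in the IAO basis, by charge the IAO charge, at B3LYP-D3(BJ)/def2-SVP. Which way has charge moved at the saddle point? Partner A has given up 0.10 e of charge at the transition state, and partner B has taken up 0.10 e of charge at the transition state.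

How far have the bonds come? The two new contacts stand at a bond order of 0.34 for C9-C2 at the transition state and a bond order of 0.31 for N1-C8. Alongside them, the saddle point has a bond order of 1.25 for C9-N4, a bond order of 1.55 for C2-C8 and a bond order of 2.25 for N4-N1. C9-C2 has made 35% of its change in bond order, and N1-C8 has made 32% of its change in bond order. The two forming bonds have made 34% of their change in bond order on average. The pair has a synchronicity of 0.96 at the transition state. Does anything interrupt the path between the two ends? The path has a single stage, and along the path C9-C2 and N1-C8 change together. Where, then, does the saddle point lie on that path? The blind forecast that the transition state would be central does not hold: this is an early transition state. For steps of this kind the more reliable ωB97M-V/def2-TZVP puts the reaction energy about 11 kcal/mol lower than B3LYP-D3(BJ)/def2-TZVP does, which would make it about -21 kcal/mol in free energy for this step.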